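`CC[N:7]=[N+:2]=[N-:5].C[C:4](C(=O)C(F)(F)F)=[CH2:6]>>CC[N:7]1[N:2]=[N:5][CH2:6][C@:4]1(C)C(=O)C(F)(F)F`

`C=C[N:7]=[N+:2]=[N-:5].C[C:4](C(=O)C(F)(F)F)=[CH2:6]>>C=C[N:7]1[N:2]=[N:5][CH2:6][C@:4]1(C)C(=O)C(F)(F)F`

As drawn, from left to right, either reaction is a 1,3-dipolar cycloaddition of an azide to an alkene.

What stays the same in both members is the alkene partner and the chain of three nitrogen atoms in the azide. The alkene has a methylene end, C6, double-bonded to C4, and C4 bears a methyl group and a carbonyl group whose carbon holds a trifluoromethyl group. The azide chain runs N7, N2, N5, with N5 at its free end and N7 bearing the substituent. In the ethyl member and the vinyl member alike, two bonds form: N7-C4 and N5-C6. No bond breaks outright as drawn; C4-C6 drops to a single bond, and N7-N2 drops to a single bond. The one group that is changed sits on N7, an atom that gains a bond: the ethyl member has an ethyl group there, a saturated two-carbon chain, and the vinyl member has a vinyl group, whose two carbons are joined by a double bond that stands unchanged in the product. Each product is a five-membered ring of N7, N2, N5, C6 and C4, with a double bond between N2 and N5. In the ring, C4 holds N7, C6, the methyl group and the trifluoromethyl carbonyl group, and N7 keeps the group of its member.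

No structure is optimised anew for either level: the geometries are those of B3LYP-D3(BJ)/def2-SVP; either member's barrier starts from the separated molecules; no lower barrier is named where the two lie within 1.0 kcal/mol; electronic energy and the gas phase hold for every barrier here. At M06-2X/def2-TZVP the barrier is 19.0 kcal/mol for the ethyl member and 20.3 kcal/mol for the vinyl member; the ethyl member's is the lower by 1.3 kcal/mol. At ωB97M-V/def2-TZVP the calculation gives 16.7 kcal/mol for the ethyl member and 18.0 kcal/mol for the vinyl member; between the two lies a gap of 1.3 kcal/mol, the ethyl member being the lower. With the change of level the ethyl member's barrier moves by -2.3 kcal/mol and the vinyl member's by -2.3 kcal/mol; the gap, the vinyl member's barrier less the ethyl member's, stays at +1.3 kcal/mol: no move, to the tenth. Taking the counted pairs of the class together, 490 pairs of 505 reactions, the same change of level moves a barrier by 2.3 kcal/mol in the median and a pair's gap by 0.2 kcal/mol, sizes without sign; eight of ten gaps move by 0.4 kcal/mol or less; the order that is called at M06-2X/def2-TZVP, in 271 pairs, stands at ωB97M-V/def2-TZVP in 256, is turned round in none and is too close to call in 15; this pair is one of those counted. Where a further pair of the class comes in, the gap at M06-2X/def2-TZVP stands for the gap at ωB97M-V/def2-TZVP, give or take 0.4 kcal/mol in eight cases of ten; a single barrier is another matter: its median move, 2.3 kcal/mol, is at least twice the gap's, 0.2 kcal/mol; how true either level is lies outside these numbers. Worked on this pair: a move of 0.0 kcal/mol, within the 0.4 kcal/mol that eight of ten keep; the pair's order holds: the ethyl member has the lower barrier at M06-2X/def2-TZVP and at ωB97M-V/def2-TZVP.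

How often such an estimate holds was counted on some computed cases of the class; for further cases it may hold less often.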